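`[CH:3]#[N+:1][NH-:6].CC[C:2](C)=[CH2:8]>>CC[C@:2]1(C)[CH:3]=[N:1][NH:6][CH2:8]1`

`[CH:3]#[N+:1][NH-:6].CCO[C:2](C)=[CH2:8]>>CCO[C@@:2]1(C)[CH:3]=[N:1][NH:6][CH2:8]1`

Read from left to right, both reactions drawn here are of one class: each is a 1,3-dipolar cycloaddition of a nitrile imine to an alkene.

The one change between the two structures sits on C2: the ethyl member has an ethyl group there, and the ethoxy member has an ethoxy group, joined to C2 through its oxygen. C2 is itself one of the atoms that takes a new bond. Everything else is shared. The three-atom partner is the nitrile imine: C3 carries one hydrogen and is triple-bonded to N1, which bears the positive charge, and N6 carries one hydrogen and the negative charge. The other partner is an alkene: C2 also holds a methyl group, and its double bond runs to the methylene end, C8. In both reactions two bonds form, C3-C2 and N6-C8, and nothing is drawn as breaking outright. C2-C8 drops to a single bond, and C3-N1 is drawn double in the product. Each product is a five-membered ring of C2, C3, N1, N6 and C8, with a hydrogen on N6 and with C2 holding the methyl group and the ethyl or ethoxy group.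

At 1.0 kcal/mol or less a gap counts as too close to call; one set of geometries, from B3LYP-D3(BJ)/def2-SVP, serves both levels; both members' barriers are counted from the separated molecules; every barrier below is an electronic energy in the gas phase.

The barriers at B3LYP-D3(BJ)/def2-SVP are 8.2 kcal/mol for the ethyl member and 11.6 kcal/mol for the ethoxy member: the two lie 3.4 kcal/mol apart, and the ethyl member has the lower barrier.

The ethyl member's barrier stands at 10.4 kcal/mol and the ethoxy member's at 14.6 kcal/mol at B3LYP-D3(BJ)/def2-TZVP; between the two lies a gap of 4.2 kcal/mol, the ethyl member being the lower.

The change from B3LYP-D3(BJ)/def2-SVP to B3LYP-D3(BJ)/def2-TZVP moves the ethyl member's barrier by +2.2 kcal/mol and the ethoxy member's by +3.0 kcal/mol; with its sign, as the ethoxy member's barrier less the ethyl member's, the gap reads +3.4 kcal/mol and then +4.2 kcal/mol: a move of 0.8 kcal/mol.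

With 52 pairs of 65 reactions of this class counted, a gap moves by 0.2 kcal/mol in the median where a barrier moves by 2.4 kcal/mol (sizes alone), and by 0.4 kcal/mol or less in eight pairs of ten; the order that is called at B3LYP-D3(BJ)/def2-SVP, in 33 pairs, stands at B3LYP-D3(BJ)/def2-TZVP in 31, is turned round in none and is too close to call in 2; the count holds this pair too.

Should a further pair of this class come up, the estimate of the gap at B3LYP-D3(BJ)/def2-TZVP is the gap at B3LYP-D3(BJ)/def2-SVP, to within 0.4 kcal/mol in eight cases of ten; the barriers themselves move at least twice as far: 2.4 kcal/mol in the median against 0.2 kcal/mol; what is counted is how the change of level carries through a pair, not the error of either level.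

This pair's gap moves by 0.8 kcal/mol, beyond the 0.4 kcal/mol that eight of ten keep; the ethyl member has the lower barrier at B3LYP-D3(BJ)/def2-SVP and at B3LYP-D3(BJ)/def2-TZVP alike: the order holds.

How often such an estimate holds was counted on some computed cases of the class; for further cases it may hold less often.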